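At the reactant end of the path, before any bond has started to change, the molecule is `Cl[B:7](Cl)[CH2:4]/[CH:5]=[CH:6]/c1ccco1`. Its boron atom, B7, bears two chlorine atoms and one carbon, the methylene carbon C4. C4 is joined to C5, and C5 is joined to C6 by a double bond; C4 and the furan ring stand trans across that double bond as drawn. C6 carries one hydrogen and the furan ring, attached through the ring carbon next to the ring oxygen. At the other end of the step stands `Cl[B:7](Cl)[C@@H:6](c1ccco1)[CH:5]=[CH2:4]`. The step drawn here, read from left to right, is a 1,3-borotropic shift of an allylboron compound.

The change runs over the boron atom and the chain of three carbons. B7-C6 forms and B7-C4 breaks: one bond to boron is made, one is lost, and the boron atom passes from one end of the chain to the other. Along the chain, C4-C5 rises to a double bond and C5-C6 drops to a single bond. The carbon framework stays in one piece, with C4, C5 and C6 linked in the same sequence on both sides. Reactant and product are isomers: no atom enters or leaves, and no hydrogen moves.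

The groups at the reacting atoms are the same on both sides of the arrow. B7 keeps its two chlorine atoms and has three neighbours at each end. C4 has two hydrogens throughout, first as a methylene group on boron, then as the terminal methylene group of a vinyl group. C5, the middle carbon, has one hydrogen and no other group. C6 keeps its hydrogen and the furan ring. In the reactant the furan ring stands directly on the double bond; in the product the saturated carbon C6 lies between the ring and the double bond. C6 there has four different neighbours, namely hydrogen, boron, the furan ring and the vinyl group, and the product is drawn with one configuration at this stereocentre. The furan ring has five ring atoms, one of them oxygen, and is drawn alike on both sides.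

Energies are electronic, at B3LYP-D3(BJ)/def2-SVP in the gas phase, counted from the minimum at the reactant end of the path; how far a bond has come means the share made of its change in Wiberg bond order between the path's two ends. The barrier comes to 27.8 kcal/mol, the reaction energy to +8.9 kcal/mol. The saddle point in numbers: B7-C6 1.75 Å (bond order 0.63) and B7-C4 1.92 Å (bond order 0.50). The 142 steps of its class, computed alike, have a median of 54% for how far the two forming and breaking bonds have come at the saddle point, and eight of ten lie between 50% and 59%; here it is 59% on the mean: this step lies at the upper edge of that span, within a point of its end. Up to a reaction energy of +4.5 kcal/mol, their median, these steps make up the less uphill half, with saddle points at a median of 52%; the other half at 54%: in this class the bonds have come less far at the saddle points of the less uphill steps; this step is of the more uphill half. Its class beside two others computed alike, in the order of their median reaction energies; each gives that median and the median of how far the bonds have come at the saddle points: 168 steps of the kind a 1,3-dipolar cycloaddition of a nitrile ylide to an alkene: -61.8 kcal/mol, 23%; 32 steps of the kind a 1,3-dipolar cycloaddition of a nitrone to a thiocarbonyl group: -15.2 kcal/mol, 34%; this step's own class, 142 steps: +4.5 kcal/mol, 54%. A next step of this step's class has 5 points to allow for around the class's median: eight of ten or more of its steps keep within that; less far the less uphill that next step is. At the more reliable ωB97M-V/def2-TZVP the median reaction energy for the 1,3-dipolar cycloaddition of a nitrile ylide to an alkene would be about -70 kcal/mol in place of -61.8 kcal/mol.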